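`CC(C)/[CH:9]=[S+:7]/[O-:3].c1cncc(C[C:6]#[CH:1])c1`

Start with the ring of five atoms in which the bonds change, and name them for yourself: C9, S7 and O3 from one partner, C6 and C1 from the other. Here is the reaction as drawn, with those labels on the atoms: `CC(C)/[CH:9]=[S+:7]/[O-:3].c1cncc(C[C:6]#[CH:1])c1>>CC(C)[C@H:9]1[S:7][O:3][CH:1]=[C:6]1Cc1cccnc1`. The step drawn here, read from left to right, is a 1,3-dipolar cycloaddition of a sulfine (a thiocarbonyl oxide) to an alkyne.

Read the left side with me. In one partner C9 carries the isopropyl group and one hydrogen, C9 is double-bonded to S7, and S7 is bonded to O3. In the other partner C6 and C1 are joined by a triple bond; C1 is the terminal carbon with its hydrogen, and C6 carries a methylene group joined to the pyridine ring. Now read the right side. You find a new ring of five atoms. C9-C6 forms, and O3-C1 forms. C9-S7 drops to a single bond, and C6-C1 is drawn double there, where it was triple on the left. The isopropyl group stays on C9, and the methylene group stays on C6.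

What the drawing leaves open is the path itself. Two conventions for all that comes now. The level is B3LYP-D3(BJ)/def2-SVP in the gas phase and the energies are given in electronic energy, unless something else is named; a barrier is counted from the complex of the two partners. The bond orders are of Wiberg's kind, in the IAO basis.

You have two new bonds to follow and a saddle point to find. Where does the transition state lie? The transition state lies at 38% of the stretch of the path in which the bonds change. And which of C9-C6 and O3-C1 has come further there? C9-C6 and O3-C1 are about equally far along at the transition state. How far have the two forming bonds got by then? The two forming bonds have made 31% of their change in bond order at the transition state, on average: by that measure (under 40% early, over 60% late) it is early; where it lies on the way, in per cent of the stretch, is another measure. And how high does the transition state stand? The calculation gives a barrier in electronic energy above the complex of the two partners at B3LYP-D3(BJ)/def2-SVP in the gas phase that comes to 20.4 kcal/mol. Beside it stands a barrier in electronic energy above the complex of the two partners at ωB97M-V/def2-TZVP//B3LYP-D3(BJ)/def2-SVP in the gas phase that comes to 28.2 kcal/mol.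

Turn now to the distances C9-C6 and O3-C1 on the other side of the saddle point. At 50% of the stretch of the path in which the bonds change the electronic energy at B3LYP-D3(BJ)/def2-SVP in the gas phase is 17.7 kcal/mol above the complex of the two partners, with C9-C6 at 2.15 Å (bond order 0.51), O3-C1 at 1.95 Å (0.51). Do the two bonds change together or one after the other? Along the path C9-C6 and O3-C1 change together. Where does each of them pass its midpoint? C9-C6 is half changed at 50% of the stretch of the path in which the bonds change, and O3-C1 is half changed at 53% of that stretch.

Stay with the same two bonds, C9-C6 and O3-C1, towards the close of the stretch. At 98% of the stretch of the path in which the bonds change the electronic energy at B3LYP-D3(BJ)/def2-SVP in the gas phase is 38.6 kcal/mol below the complex of the two partners, with C9-C6 at 1.65 Å (bond order 0.94), O3-C1 at 1.42 Å (1.02).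

At 98% of that stretch the path is not yet at its end: the energy there lies 18.9 kcal/mol above the minimum at the product end of the path. The step comes out with a -57.5 kcal/mol reaction energy in electronic energy between the minima at the two ends of the path at B3LYP-D3(BJ)/def2-SVP in the gas phase. Oxidised sulfur needs a larger basis than def2-SVP. On the same geometries the more reliable ωB97M-V/def2-TZVP gives this step a reaction energy of -47.4 kcal/mol.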